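The forecaster could see the two drawn molecules, the bonds that change, the level and the medium; it could see no number of the calculation, neither an energy nor a distance. The step as drawn is `C/[CH:10]=[CH:6]/OC(F)(F)F.Clc1ccc([C:1](=[O:5])[O:2][OH:7])cc1>>C[C@H:10]1[C@H:6](OC(F)(F)F)[O:7]1.Clc1ccc([C:1]([OH:5])=[O:2])cc1`. The step drawn here, read from left to right, is an epoxidation of an alkene by a peracid (the Prilezhaev reaction). Partner A is `C/[CH:10]=[CH:6]/OC(F)(F)F`, which bears C6 and C10, and partner B is `[O:5]=[C:1]([O:2][OH:7])c1ccc(Cl)cc1`, which bears C1, O2, O5, O7 and H7.

In partner A a double bond joins C6 and C10. C6 bears the trifluoromethoxy group through an oxygen atom, and C10 bears a methyl group. In partner B the carbon C1 stands on a chlorophenyl ring and carries the carbonyl oxygen O5 and the oxygen O2. O2 is joined to O7, and O7 bears H7. Across the arrow, O7 ends up bonded to both C6 and C10, and H7 ends up on O5. The epoxide product holds a three-membered ring with one oxygen atom, and the other product is a carboxylic acid. Three bonds form, C10-O7, C6-O7 and H7-O5, and two break, O7-O2 and O7-H7. C10-C6 drops to a single bond, C1-O5 drops to a single bond, and O2-C1 rises to a double bond.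

The forecaster reasoned that the trifluoromethyl group would drain the oxygen on C6, so that the alkene would be only mildly activated. It thought that the methyl group on C10 would add a little donation. It reasoned that the chlorophenyl group on C1 would activate the peracid slightly and would trim the barrier by a small amount. The forecaster inferred a value for the barrier from this mild activation on both sides. The forecaster pictured O7-O2 as stretched beyond its resting length yet unbroken at the saddle point, and it assumed that the carbon-oxygen bonds to O7 would still be long. The forecaster judged that this picture gave a length for C6-O7 and one for O7-O2. The forecaster concluded that the transition state would be central.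

How high does the saddle point stand? What follows is electronic energy at ωB97M-V/def2-TZVP on geometries from B3LYP-D3(BJ)/def2-SVP in the gas phase, with each barrier counted from the separated molecules, wherever nothing else is named. Over five levels of theory, the barrier in electronic energy above the separated molecules in the gas phase, always with the saddle point and the minima on both sides as optimised at B3LYP-D3(BJ)/def2-SVP, comes to 11.2 kcal/mol at B3LYP-D3(BJ)/def2-SVP, 14.0 kcal/mol at B3LYP/6-31G(d), 9.3 kcal/mol at B3LYP-D3(BJ)/6-31G(d), 25.1 kcal/mol at M06-2X/6-311+G(d,p) and 22.8 kcal/mol at ωB97M-V/def2-TZVP. The blind forecast of 12.0 kcal/mol for the barrier in electronic energy above the separated molecules at ωB97M-V/def2-TZVP//B3LYP-D3(BJ)/def2-SVP in the gas phase lies 10.8 kcal/mol under the calculated value. Between the two ends of the step lies a -54.8 kcal/mol reaction energy at ωB97M-V/def2-TZVP//B3LYP-D3(BJ)/def2-SVP in the gas phase, in electronic energy, between the separate, relaxed molecules of the two sides.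

The next question is the geometry of the saddle point, beginning with the bond from O7 to the carbon that bears the trifluoromethoxy group. The optimised structure has C6-O7 measuring 2.06 Å at the transition state. The forecast of 2.25 Å for C6-O7 is 0.19 Å longer than the calculated value. At the oxygen-oxygen link the calculation has O7-O2 measuring 1.42 Å at the reactant end of the path and O7-O2 measuring 1.84 Å at the transition state. The forecast of 1.85 Å for O7-O2 is 0.01 Å longer than the calculated value and counts as a hit. For the moving proton, O7-H7 at the transition state, 1.02 Å, is shorter than H7-O5, 1.59 Å.

Bond orders and charges come next. The bond orders are of Wiberg's kind, in the IAO basis and the charges are IAO charges, at B3LYP-D3(BJ)/def2-SVP. On the frontier orbitals, the gap from the HOMO of partner A to the LUMO of partner B at B3LYP-D3(BJ)/def2-SVP, 4.9 eV, is smaller than the gap from the HOMO of partner B to the LUMO of partner A at B3LYP-D3(BJ)/def2-SVP, 7.4 eV. Partner A has given up 0.35 e of charge at the transition state. Within partner B, O2 carries -0.16 e on O2 at the reactant end of the path and -0.35 e on O2 at the transition state.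

Now the bonds themselves. The path has a single stage. Along the path C10-O7 and C6-O7 change together, and the bond order of C10-O7 at the transition state, 0.30, and that of C6-O7, 0.29, are about the same. Of the two bonds at H7, along the path H7-O5 and O7-H7 change together. C10-O7 stands at 34% of its change in bond order at the transition state, and C6-O7 stands at 31% of its change in bond order. O7-O2 stands at 48% of its change in bond order. H7-O5 stands at 15% of its change in bond order, and O7-H7 stands at 12% of its change in bond order. Along the path O7-H7 lags behind O7-O2. Over all of them, the several forming and breaking bonds have made 28% of their change in bond order on average at the transition state. The blind forecast that the transition state would be central does not hold: the transition state is early.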